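The bonds to be made and broken in `NC(N)=NC(=O)c1n[c:4]([Cl:7])c(NCc2ccc(Cl)cc2)nc1N.C[NH:8]C>>C[NH+:8](C)[c:4]1nc(C(=O)N=C(N)N)c(N)nc1NCc1ccc(Cl)cc1.[Cl-:7]` are two: C4-N8 forms and C4-Cl7 breaks. The ring of the substrate has six atoms, two of them nitrogen. C4 lies between a ring nitrogen and a ring carbon that bears the chlorobenzyl amino group, and it holds Cl7. The other chlorine of the substrate sits on the benzene ring, carries no label and remains in place in the product. In the dimethylamine, N8 bears two methyl groups and one hydrogen. All three remain on N8 in the product, where N8 also has a formal positive charge, and Cl7 appears as a chloride anion. Both reactants are neutral, and the products are a cation and an anion. Read left to right, the step is an attack of a neutral amine on a heteroaryl carbon that bears chlorine. How high is the saddle point between these two sides? In which kind of energy is that height given, and from where is it counted?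

For the first figure, numbers mean electronic energy, gas phase, with barriers from the separated molecules, unless said otherwise. Geometries and energies come from OrbMol v2, a neural network potential. The saddle point has a barrier of 26.9 kcal/mol in electronic energy above the separated molecules. What does a change in the kind of energy do to this number? Free energy is the next kind available, with its low modes treated after Grimme. In that treatment the entropy of each vibration lies between that of a harmonic oscillator and that of a free rotor, the softer vibrations closer to the rotor, while zero-point energy and enthalpy stay harmonic. Free energy (298 K, 1 atm, low modes after Grimme) in place of electronic energy raises the barrier, counted from the separated molecules, by 14.9 kcal/mol. Most of that rise is the price of joining two freely moving molecules into one. The saddle point then has a barrier of 41.8 kcal/mol in free energy above the separated molecules. Only one starting conformer was followed.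

With two partners on the reactant side, from where is the barrier counted? Counted from the complex of the two partners the barrier in electronic energy is 6.2 kcal/mol higher than counted from the separated molecules. That second count gives a barrier of 33.1 kcal/mol in electronic energy above the complex of the two partners. Its free-energy counterpart is a barrier of 35.7 kcal/mol in free energy above the complex of the two partners.

The step has a reaction energy of -20.3 kcal/mol in electronic energy between the minima at the two ends of the path, where the products lie together as an ion pair (a count from the complex of the reactants, not from the separated molecules). The potential was fitted to reproduce ωB97M-V/def2-TZVPD. A fit to DFT on like steps lowered the energy of the saddle point by three tenths of a kcal/mol.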